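`C=[C:9](N=[C:7]=[NH:5])[C:2](C)=O`

The ring of atoms in which the bonds change is a ring of four at the saddle point, made up of C2, C9, C7 and N5, and the reaction is drawn as `C=[C:9](N=[C:7]=[NH:5])[C:2](C)=O>>C=[C:9]1N=[C:7]1[NH:5][C:2](C)=O`. The class of this step gathers steps that start from one molecule, drawn from a public data set and recomputed at one level, in each of which, as here, a carbon-carbon bond forms, a carbon-nitrogen bond forms, a carbon-carbon bond breaks and a carbon-nitrogen double bond becomes a single bond. In the steps of one class the same bonds change and the same ones share an atom; the members have at most 10 non-hydrogen atoms. The reactant is an open-chain methyl ketone. Its carbonyl carbon C2 carries the methyl group and the carbonyl oxygen, and is bonded to C9. C9 is the inner carbon of a terminal alkene: it bears the methylene group through a double bond and is also bonded to an unlabelled nitrogen. That nitrogen belongs to a carbodiimide unit: it is doubly bonded to the central carbon C7, and C7 is doubly bonded to N5, which bears one hydrogen. In the step, C2-C9 breaks and C2-N5 forms, which gives C2 a new neighbour; C9-C7 forms, and N5-C7 drops to a single bond. The product holds a new three-membered ring of C9, C7 and the unlabelled nitrogen, an azirine with an exocyclic methylene group on C9, and C7 now bears N5 as the nitrogen of an acetamide group. The two barriers told here count from the minimum at the reactant end of the path; in this class one molecule passes through the saddle point; all at B3LYP-D3(BJ)/def2-SVP in the gas phase, the geometries and harmonic frequencies too. No vibration is ever at rest; what all of them keep at absolute zero is the zero-point energy, and its change enters the barrier. With zero-point energy the barrier of this step reads 87.0 kcal/mol, in electronic energy 89.2 kcal/mol: they differ by the correction, -2.2 kcal/mol. 99 steps counted for the class: a median correction of -2.4 kcal/mol, four in five between -3.3 kcal/mol and -1.5 kcal/mol; this step's correction lies inside that range. Taking 2.4 kcal/mol off the electronic barrier of each of these steps gave the one with zero-point energy to within 0.9 kcal/mol in at least four cases in five: the margin to keep. What the median correction gives here, 86.8 kcal/mol, misses the computed 87.0 kcal/mol by 0.2 kcal/mol: inside the margin.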